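`C[C@@H:4]1[CH:9]=[C:7](F)[CH2:2][S:5]1(=O)=O>>C/[CH:4]=[CH:9]/[C:7](F)=[CH2:2].O=[S:5]=O`

`C[C@@H:4]1[CH:9]=[C:7](Cl)[CH2:2][S:5]1(=O)=O>>C/[CH:4]=[CH:9]/[C:7](Cl)=[CH2:2].O=[S:5]=O`

Read from left to right, both reactions drawn here are of one class: each is a cheletropic loss of sulfur dioxide from a 3-sulfolene to a diene.

Single change between the two: the fluoro member has fluorine on C7, the chloro member has chlorine there, and the rest of the drawing is identical. Each reactant is a five-membered ring of one sulfur and four carbons, with two oxygens on the sulfur. Going round from S5: C4 with its methyl group, then C9, then C7, then the methylene C2, then back to S5. In both members, C4-S5 and C2-S5 break, and no new bond forms between separate atoms. C4-C9 rises to a double bond, C7-C2 rises to a double bond, and C9-C7 drops to a single bond. The halogen's carbon, C7, has no bond to S5, and it stands directly next to C2, which loses its bond to S5. The products are sulfur dioxide and an open-chain diene that keeps the halogen on C7 and the methyl group on C4, with the C4-C9 double bond drawn trans.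

Every barrier below is an electronic energy in the gas phase; either member's barrier starts from the reactant at its lowest located minimum; no structure is optimised anew for either level: the geometries are those of B3LYP-D3(BJ)/def2-SVP; which barrier is the lower is said only for gaps over 1.0 kcal/mol.

At B3LYP-D3(BJ)/def2-SVP the calculation gives 18.2 kcal/mol for the fluoro member and 19.2 kcal/mol for the chloro member: the two lie 1.0 kcal/mol apart, too close to call.

The fluoro member comes to a barrier of 31.2 kcal/mol at ωB97M-V/def2-TZVP, the chloro member to one of 32.4 kcal/mol, a gap of 1.2 kcal/mol with the fluoro member as the lower.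

From B3LYP-D3(BJ)/def2-SVP to ωB97M-V/def2-TZVP the fluoro member's barrier moves by +13.0 kcal/mol and the chloro member's by +13.2 kcal/mol; taken as the chloro member's barrier less the fluoro member's, the gap is +1.0 kcal/mol at B3LYP-D3(BJ)/def2-SVP and +1.2 kcal/mol at ωB97M-V/def2-TZVP, a move of 0.2 kcal/mol.

Across 397 counted pairs of 293 reactions in this class, barriers move by 13.9 kcal/mol in the median, gaps by 0.6 kcal/mol, each taken without its sign; in eight of ten pairs the gap moves by 1.1 kcal/mol at most; 225 of the pairs have a gap that is called at B3LYP-D3(BJ)/def2-SVP: at ωB97M-V/def2-TZVP the order is kept in 188 of these, turned round in none and too close to call in 37; this pair is one of those counted.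

Turning to a further pair of the class, the gap at B3LYP-D3(BJ)/def2-SVP carries over to ωB97M-V/def2-TZVP as it is, within 1.1 kcal/mol in eight cases of ten; the barriers themselves move at least twice as far: 13.9 kcal/mol in the median against 0.6 kcal/mol; how true either level is lies outside these numbers.

Here the gap moves by 0.2 kcal/mol and so lies within the 1.1 kcal/mol that eight of ten keep; the order of the two is too close to call at B3LYP-D3(BJ)/def2-SVP and called at ωB97M-V/def2-TZVP, with the fluoro member the lower.

How often such an estimate holds was counted on some computed cases of the class; for further cases it may hold less often.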